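A flat five-membered ring that would have to pinch shut across its oxygen: that was the forecaster's first thought on seeing the structures. Let me set the structures down before I go on. I start from `C[c:5]1o[cH:7][c:8](N)[cH:1]1`. C5 carries the methyl group. C8 carries the amino group. The ring oxygen sits between C5 and C7. The product is `C[C@:5]12O[C@H:7]1[C:8](N)=[CH:1]2`. In it C5-C7 forms a new bond across the ring. That gives a three-membered ring with the oxygen, joined along one edge to a four-membered carbon ring. I see nothing among the drawn bonds that breaks.

Now the forecaster's chain of thought. The forecaster reasoned that the delocalised ring would be given up for one localised double bond and two small rings. It reasoned that the product should therefore lie high above the reactant. From that the forecaster inferred that the transition state should come late and look like the bicycle. The forecaster expected C5 and C7 to have closed a good part of their gap by then. The forecaster judged that the methyl group and the amino group would shift the cost only slightly. The forecaster expected a very high barrier, the price of giving up the ring's stabilisation and building both small rings at once.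

Next I turn to the calculation. I take geometry before energy. The saddle point carries a single imaginary frequency of 579i cm-1, and the path runs in one stage. The optimised saddle point has C5-C7 measuring 1.96 Å at the transition state. On that distance, the forecast of 1.90 Å for C5-C7 is 0.06 Å shorter than the calculated value and counts as a hit. For reference, the closed ring ends with C5-C7 measuring 1.46 Å at the product end of the path.

How far has the bonding come at that point? One convention is needed here: the bond orders are of Wiberg's kind, in the IAO basis and the charges are IAO charges, at B3LYP-D3(BJ)/def2-SVP. The new contact shows a C5-C7 bond order of 0.46 at the transition state, and C5-C7 has made 40% of its change in bond order. Around the carbon frame I find a C5-C1 bond order of 1.07, a C8-C1 bond order of 1.55 and a C8-C7 bond order of 0.98. Where along the path does the saddle point sit? The blind forecast that the transition state would be late does not hold: the transition state is central.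

I check the charges on the two closing carbons as well. C5 goes from a charge of 0.19 e on C5 at the reactant end of the path to a charge of 0.38 e on C5 at the transition state. C7 goes from a charge of -0.08 e on C7 at the reactant end of the path to a charge of -0.27 e on C7 at the transition state.

Now the energies. A word on bookkeeping: what follows is electronic energy at ωB97M-V/def2-TZVP on geometries from B3LYP-D3(BJ)/def2-SVP in the gas phase wherever nothing else is named, with each barrier counted from the minimum at the reactant end of the path. Across the whole step the calculation gives a reaction energy of 57.0 kcal/mol in electronic energy between the minima at the two ends of the path at ωB97M-V/def2-TZVP//B3LYP-D3(BJ)/def2-SVP in the gas phase. The climb to the saddle point comes out as a barrier of 90.2 kcal/mol in electronic energy above the minimum at the reactant end of the path at ωB97M-V/def2-TZVP//B3LYP-D3(BJ)/def2-SVP in the gas phase. As for the height, the blind forecast of 80.0 kcal/mol for the barrier in electronic energy above the minimum at the reactant end of the path at ωB97M-V/def2-TZVP//B3LYP-D3(BJ)/def2-SVP in the gas phase lies 10.2 kcal/mol under the calculated value.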